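Start with the alkyne, `COC(=O)c1ccc([C:1]#[C:7]C)cc1`. C1 carries the aryl ring, with the ester group across that ring in the para position. C7 carries a methyl group, and neither alkyne carbon has a hydrogen on it. The partner is diazomethane, `[CH2:9]=[N+:5]=[N-:2]`. Its two ends are the methylene carbon C9 and the terminal nitrogen N2, which has the formal negative charge, and N5 sits between them with the formal positive charge.

Each end of the dipole has to find an alkyne carbon, and that can happen two ways round. Path 2 is drawn as `[CH2:9]=[N+:5]=[N-:2].COC(=O)c1ccc([C:1]#[C:7]C)cc1>>COC(=O)c1ccc([C:1]2=[C:7](C)[N:2]=[N:5][CH2:9]2)cc1`: C9-C1 forms and N2-C7 forms, which puts the methylene on the aryl-bearing carbon. Path 1 is drawn as `[CH2:9]=[N+:5]=[N-:2].COC(=O)c1ccc([C:1]#[C:7]C)cc1>>COC(=O)c1ccc([C:1]2=[C:7](C)[CH2:9][N:5]=[N:2]2)cc1`: C9-C7 forms and N2-C1 forms, which puts the methylene on the methyl-bearing carbon. Either way the product holds a new ring of five atoms. In both products C9-N5 drops to a single bond, and the ring holds one double bond between C1 and C7 and another between N2 and N5.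

What would the structures alone lead one to expect? The forecaster reasoned that C9 would be the electron-rich end of the dipole and that N2 would be the electron-poorer end. The forecaster argued that the ester-bearing ring would polarize the empty orbital of the alkyne toward C7. It reasoned that C7 would then be the more electrophilic carbon. Path 1 should therefore be the matched orientation, with negative character next to C1 spreading into the aryl ring and the ester. Path 2 would be the mismatched one. The forecaster thought that the sizes of the groups would point the same way, with the methylene meeting the small methyl on path 1. The forecaster expected that path 1 would have the lower barrier.

Unless the sentence names something else, read every energy as electronic energy at ωB97M-V/def2-TZVP on geometries from B3LYP-D3(BJ)/def2-SVP in the gas phase and every barrier as measured from the separated molecules. The blind forecast that path 1 would have the lower barrier does not hold: the barrier in electronic energy above the separated molecules at ωB97M-V/def2-TZVP//B3LYP-D3(BJ)/def2-SVP in the gas phase on path 1, 18.6 kcal/mol, and that on path 2, 18.5 kcal/mol, are about the same. Set side by side, the barrier in electronic energy above the separated molecules at ωB97M-V/def2-TZVP//B3LYP-D3(BJ)/def2-SVP in the gas phase of path 2 and that of path 1 lie 0.1 kcal/mol apart, which counts as about the same. Path 2 and path 1 lie too close to name a winner.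

Turning to the ring products themselves, the reaction energy in electronic energy between the separate, relaxed molecules of the two sides at ωB97M-V/def2-TZVP//B3LYP-D3(BJ)/def2-SVP in the gas phase on path 1, -55.1 kcal/mol, and that on path 2, -55.5 kcal/mol, are about the same.

Now the saddle points, and the bonds and atoms in them. For what comes next, by bond order is meant the Wiberg bond order in the IAO basis, by charge the IAO charge, at B3LYP-D3(BJ)/def2-SVP. The transition state is early in both paths. The two paths are about the same in the mean share of their change in bond order that the two forming bonds have made and the charge on C9, all at the transition state.

The differences lie elsewhere. One concerns how the two new bonds share the work: the synchronicity at the transition state of path 1, 0.68, is smaller than that at the transition state of path 2, 0.91. Looking at the pair on path 1, at the transition state of path 1, C9-C7 is further along than N2-C1.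

The next atom to check is the terminal nitrogen, which bonds to an alkyne carbon on each path. Here the charge on N2 at the transition state of path 2, -0.10 e, is more negative than that at the transition state of path 1, -0.07 e. Then come the two alkyne carbons. Path 1 shows C1 with a charge of -0.09 e at the transition state of path 1 and C7 with a charge of -0.04 e. Path 2 shows C1 with a charge of -0.09 e at the transition state of path 2 and C7 with a charge of -0.04 e.

From the geometry calculation itself, the barrier in electronic energy above the separated molecules at B3LYP-D3(BJ)/def2-SVP in the gas phase on path 1, 14.8 kcal/mol, and that on path 2, 15.7 kcal/mol, are about the same.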